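What changes, atom by atom, between the two sides of `CCOC(=O)[C:2]#[N+:8][O-:4].FC(F)(F)[C:6]#[CH:7]>>CCOC(=O)[c:2]1[n:8][o:4][c:6](C(F)(F)F)[cH:7]1`? An ethyl ester group sits on C2, which is triple-bonded to N8; N8 carries the formal positive charge and is bonded to O4, which carries the formal negative charge. On the other partner a trifluoromethyl group sits on C6 and a single hydrogen on C7, and these two carbons share a triple bond. The step drawn here, read from left to right, is a 1,3-dipolar cycloaddition of a nitrile oxide to an alkyne. The molecule `CCOC(=O)[C:2]#[N+:8][O-:4]` is the nitrile oxide and `[CH:7]#[C:6]C(F)(F)F` is the alkyne, trifluoropropyne. The right side holds one molecule, `CCOC(=O)[c:2]1[cH:7][c:6](C(F)(F)F)[o:4][n:8]1`, an isoxazole: a five-membered ring of C2, N8, O4, C6 and C7 with no formal charges. Two bonds form: C2-C7 joins the carbon with the ester group to the carbon with the hydrogen, and O4-C6 joins the oxygen to the carbon with the trifluoromethyl group. Nothing breaks as drawn: C2-N8 and C7-C6, each a triple bond on the left, stand as ring bonds on the right. The geometries come from B3LYP-D3(BJ)/def2-SVP and stay the same at both levels; all energies are electronic energies in the gas phase; reaction energies are differences between the separate, relaxed molecules of the two sides. The reaction energy of this step is -85.9 kcal/mol at M06-2X/def2-TZVP, -89.5 kcal/mol at ωB97M-V/def2-TZVP: a shift of -3.6 kcal/mol. For this class (373 counted steps), the shift has a median of -4.8 kcal/mol, eight of ten from -5.6 kcal/mol to -4.0 kcal/mol; this step is among those counted and lies over that span. As to a further step of the class, take 4.8 kcal/mol off the value at M06-2X/def2-TZVP, and the result estimates that step's reaction energy at ωB97M-V/def2-TZVP, usually to within 0.8 kcal/mol (how far that span reaches from its median); it is the shift's spread that the margin measures: how near either level comes to the true value is another matter. Applied to this step, the rule turns -85.9 kcal/mol into -90.7 kcal/mol (less 4.8 kcal/mol); the calculation at ωB97M-V/def2-TZVP has -89.5 kcal/mol, 1.2 kcal/mol away, outside the margin; taken over unchanged, the value at M06-2X/def2-TZVP would lie 3.6 kcal/mol from the one at ωB97M-V/def2-TZVP.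

How often such an estimate holds was counted on some computed cases of the class; for further cases it may hold less often.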